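Which bonds change in this step? `Cc1nn(-c2ccccc2)c(Oc2ccc(F)cc2)c1[CH:2]=[O:1].[MnH:4]<-1<-2(<-[NH:3](CC[P:6]1(C)C)CC[P:8]2(C)C)(<-[C-]#[O+])<-[C-]#[O+]>>Cc1nn(-c2ccccc2)c(Oc2ccc(F)cc2)c1[CH2:2][O-:1].[Mn+:4]<-1<-2(<-[P:8](C)(C)CC[NH:3]2CC[P:6]1(C)C)(<-[C-]#[O+])<-[C-]#[O+]`. As the drawing has it, C2-H4 forms while Mn4-H4 breaks. The change drawn is a hydride transfer from manganese to a carbonyl carbon, which gives an ion pair. What sits on the metal? The ligands of Mn4 at the start include two carbon monoxide ligands and an amine pincer with two dimethylphosphino arms. H4 sits on Mn4 as the hydride, and H3 sits on N3 of the amine. The partner is an aldehyde, C2 bonded to O1, on a pyrazole ring that also bears a methyl, a phenyl and a fluorophenoxy group. At the start the two molecules lie together as one complex. Structures and energies rest on OrbMol v2, which is a neural network potential. The complex was treated as a singlet throughout.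

The forecaster saw the structures, the type of step, the method and a remark on the start, and no number. The forecaster judged the hydride less hydridic than in a phosphine-rich complex, with the carbonyl ligands accepting electron density, while the compact dimethylphosphino arms left the metal electron-rich and open to the aldehyde. It reasoned that the pyrazole ring and the aryloxy oxygen pushed electron density into C2, which made the aldehyde a poor electrophile and added a little to the barrier. It expected H3 to reach O1 as charge built, guiding the approach and stabilising the developing alkoxide without a full proton transfer. It judged charge separation costly in the gas phase, yet reasoned that these ions never parted, the alkoxide staying held by H3 and by attraction to the cation with its vacant site. From this it expected a mildly uphill step, with a somewhat late saddle, a loosely transferred hydride and a barrier only a little above the product.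

OrbMol v2 was fitted to ωB97M-V/def2-TZVPD; a small network taught at this level on like steps corrected the electronic energies. How tall is the climb, then? Values are gas-phase electronic energy, counted from the first minimum. The step takes a climb of 5.5 kcal/mol to the saddle point. Just one starting conformer and arrangement of the partners was followed. The guess of 14.0 kcal/mol for the barrier was 8.5 kcal/mol too high. Counted from the start, the final form is 2.6 kcal/mol higher. The guess of 7.0 kcal/mol for the end minus the start turned out 4.4 kcal/mol too high. The final form faces 2.9 kcal/mol for the reverse step. In one direction, forward or back, the barrier lies near the error of the method. Electronic energies hold no zero-point energy, while a hydrogen moves in this step.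

What does the geometry look like as the hydride crosses? C2-H4 is 1.63 Å at the top of the barrier; for C2-H4 in the transition structure the forecast came to 1.62 Å, 0.01 Å too short. At the top of the barrier Mn4-H4 measures 1.68 Å; the guess for Mn4-H4 in the transition state, 1.78 Å, came out 0.10 Å too long. And the amine proton? O1···H3 reads 1.87 Å at the top of the barrier, and at the top of the barrier N3-H3 comes to 1.03 Å. At the top of the barrier O1-C2 is 1.25 Å. Around the metal, Mn4-N3 measures 2.14 Å at the top of the barrier, and at the top of the barrier Mn4-P6 measures 2.24 Å. Mn4-P8 is 2.25 Å at the top of the barrier. No bond lengths are given for the start and the end, as too few were checked.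

What holds the ions in the final form? At the end H3 is still on N3 and holds O1, and the two ions lie together as a pair. It is not drawn, but at the end H4 is still held by Mn4 as well.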